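The bonds to make and the bonds to break can be read off the labelled drawing: `C=C[C:5]#[N+:3][O-:6].C[C:1](c1ncco1)=[S:9]>>C=C[C:5]1=[N:3][O:6][C@@:1](C)(c2ncco2)[S:9]1`. The step drawn here, read from left to right, is a 1,3-dipolar cycloaddition of a nitrile oxide to a thiocarbonyl group.

C5-S9 and O6-C1 are the two new bonds. C5-N3 drops to a double bond and S9-C1 drops to a single bond.

The left side holds two molecules. `C=C[C:5]#[N+:3][O-:6]` is the nitrile oxide: C5 is joined to N3 by a triple bond and N3 to O6 by a single bond, with a formal plus charge on N3 and a formal minus charge on O6. A vinyl group sits on C5. `C[C:1](=[S:9])c1ncco1` is a thioketone: C1 carries the double bond to S9, a methyl group and an oxazole ring, attached through the ring carbon that lies between the ring oxygen and the ring nitrogen.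

The right side holds one molecule, `C=C[C:5]1=[N:3][O:6][C@@:1](C)(c2ncco2)[S:9]1`, with no formal charges and a new five-membered ring made of C5, N3, O6, C1 and S9. In that ring S9 links C5 to C1, and O6 links N3 to C1. C1 now bears four different groups, and the drawing gives it a defined configuration.

The comparison is of electronic energies in the gas phase; each reaction energy is taken between the separate, relaxed molecules of the two sides; one set of geometries, optimised at B3LYP-D3(BJ)/def2-SVP, serves both levels. For this step the calculation gives a reaction energy of -28.3 kcal/mol at B3LYP/def2-SVP and of -35.7 kcal/mol at B3LYP-D3(BJ)/def2-SVP; the shift is -7.4 kcal/mol. Over 71 counted steps of this class, the shift has its median at -6.8 kcal/mol; -7.9 kcal/mol to -5.3 kcal/mol holds eight of ten; this step is among those counted and lies inside that span. On a further step of the class, the class's rule gives that step's reaction energy at B3LYP-D3(BJ)/def2-SVP as the one at B3LYP/def2-SVP less 6.8 kcal/mol, allowing 1.5 kcal/mol (how far that span reaches from its median); it is the shift's spread that the margin measures: how near either level comes to the true value is another matter. For this step the rule yields -28.3 kcal/mol less 6.8 kcal/mol, that is -35.1 kcal/mol; the calculation at B3LYP-D3(BJ)/def2-SVP has -35.7 kcal/mol, a gap of 0.6 kcal/mol, inside the margin. This step's reaction energy is better taken from ωB97M-V/def2-TZVP, which on the same geometries gives -44.9 kcal/mol.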